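`CC(=O)/[CH:9]=[N+:8](/C)[O-:1].N#C[C:7]#[C:4]C#N`

Two new bonds have to be made, C9-C7 and O1-C4, and no bond is broken outright in the reaction as drawn: `CC(=O)/[CH:9]=[N+:8](/C)[O-:1].N#C[C:7]#[C:4]C#N>>CC(=O)[C@@H:9]1[N:8](C)[O:1][C:4](C#N)=[C:7]1C#N`. As drawn, from left to right, this step is a 1,3-dipolar cycloaddition of a nitrone to an alkyne.

The nitrone is `CC(=O)/[CH:9]=[N+:8](/C)[O-:1]`. Its C9 carries an acetyl group and one hydrogen and is double-bonded to N8. N8 carries a methyl group and O1; it bears the formal positive charge, and O1 bears the formal negative charge. As drawn, the acetyl group and the methyl group stand trans across C9-N8. The alkyne is `N#C[C:7]#[C:4]C#N`, dicyanoacetylene. Its C7 and C4 are joined by a triple bond, and each bears one cyano group and nothing else, so the two carbons are equivalent as drawn until the labels tell them apart. The labels pair C7 with C9 and C4 with O1: the nitrone brings the chain C9, N8, O1, and the alkyne brings its two central carbons.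

In the same step C9-N8 drops to a single bond, and C7-C4 becomes a double bond in place of a triple one. N8 stays joined to O1. The carbonyl of the acetyl group and both cyano groups are drawn alike on the two sides.

What is new in the product is a ring closed through C9, N8, O1, C4 and C7, with no formal charges left. C9 is now a stereocentre, drawn as one configuration, that keeps its acetyl group and hydrogen. C4 now bears O1, and C7 bears C9, each beside its cyano group.

Gas phase, electronic energies, barriers from the separated molecules; the geometries come from B3LYP-D3(BJ)/def2-SVP. This step's barrier reads 5.7 kcal/mol at B3LYP-D3(BJ)/def2-SVP and 9.2 kcal/mol at B3LYP-D3(BJ)/def2-TZVP, a move by +3.5 kcal/mol. That move has a median of +4.6 kcal/mol in its class (194 steps computed alike) and runs from +3.8 kcal/mol to +5.4 kcal/mol in eight of ten: this step lies under the lower end of that span. What to allow for on a next step of this class computed alike: 0.8 kcal/mol around the barrier at B3LYP-D3(BJ)/def2-SVP with the class's median added, as in eight of ten or more of these steps. For this step the sum did not come within the allowance: 10.3 kcal/mol, 1.1 kcal/mol from its barrier at B3LYP-D3(BJ)/def2-TZVP; taken as it is, the barrier at B3LYP-D3(BJ)/def2-SVP misses that at B3LYP-D3(BJ)/def2-TZVP by 3.5 kcal/mol; this step is one of the 194 steps counted.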